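Let us start with what both paths have on the board: the same two molecules, `[CH2:1]=[N+:9]=[N-:8]` and `CC(C)C[CH:5]=[C:6](C)C`. One of them is a chain of three atoms, C1, N9 and N8, with two hydrogens on C1, the formal positive charge on N9 and the formal negative charge on N8. The other has its double bond between C5 and C6. C5 bears one hydrogen and an isobutyl group, and C6 bears two methyl groups.

Whichever way these two meet, the ends of the chain, C1 and N8, each form one new bond to an alkene carbon. Two bonds form on either path, and a five-membered ring closes. C5-C6 drops to a single bond, and so does C1-N9.

The two alkene carbons carry different groups, so the two ways of joining give different rings. That is our fork. On the methyl-bearing carbon at nitrogen path, drawn as `[CH2:1]=[N+:9]=[N-:8].CC(C)C[CH:5]=[C:6](C)C>>CC(C)C[C@@H:5]1[CH2:1][N:9]=[N:8][C:6]1(C)C`, C1-C5 forms and N8-C6 forms, and the ring is `CC(C)C[C@@H]1CN=NC1(C)C`. On the methyl-bearing carbon at carbon path, drawn as `[CH2:1]=[N+:9]=[N-:8].CC(C)C[CH:5]=[C:6](C)C>>CC(C)C[C@@H:5]1[N:8]=[N:9][CH2:1][C:6]1(C)C`, C1-C6 forms and N8-C5 forms, and the ring is `CC(C)C[C@@H]1N=NCC1(C)C`.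

Now for what stays open, with the bonds at the head of our list. The bond orders are of Wiberg's kind, in the IAO basis, at B3LYP-D3(BJ)/def2-SVP. How far has each new bond come at its transition state? How high is each barrier? Which path has the lower barrier, and by what gap? How do the two ring products compare in energy?

At each transition state the reacting atoms form a ring of five atoms, and we read the new bonds in that ring. C1-C5 stands at 35% of its change in bond order at the transition state of the methyl-bearing carbon at nitrogen path, and N8-C6 stands at 29% of its change in bond order. Turning to the other path, C1-C6 stands at 35% of its change in bond order at the transition state of the methyl-bearing carbon at carbon path, and N8-C5 stands at 30% of its change in bond order. As for where these structures stand on their paths, the transition state is early in both paths. Setting the two paths next to each other, the two paths are about the same in the mean share of their change in bond order that the two forming bonds have made and the synchronicity, all at the transition state.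

We turn to the energies. Unless something else is named, an energy here is an electronic energy at ωB97M-V/def2-TZVP on geometries from B3LYP-D3(BJ)/def2-SVP in the gas phase and a barrier is counted from the separated molecules. With both saddle points in hand, from the methyl-bearing carbon at nitrogen path to the methyl-bearing carbon at carbon path the barrier in electronic energy above the separated molecules at ωB97M-V/def2-TZVP//B3LYP-D3(BJ)/def2-SVP in the gas phase goes up by 1.1 kcal/mol, from 19.9 kcal/mol to 21.0 kcal/mol. On the fork we drew, the methyl-bearing carbon at nitrogen path is favoured over the methyl-bearing carbon at carbon path, of the paths computed.

What about the two rings at the end of the paths? In the calculation, the reaction energy in electronic energy between the separate, relaxed molecules of the two sides at ωB97M-V/def2-TZVP//B3LYP-D3(BJ)/def2-SVP in the gas phase on the methyl-bearing carbon at carbon path, -37.9 kcal/mol, is higher than that on the methyl-bearing carbon at nitrogen path, -39.2 kcal/mol.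

One last pair of numbers goes up for us to weigh. On the board goes a barrier on the methyl-bearing carbon at nitrogen path of 16.4 kcal/mol in electronic energy above the separated molecules at B3LYP-D3(BJ)/def2-SVP in the gas phase. Beside it stands a barrier on the methyl-bearing carbon at carbon path of 17.4 kcal/mol in electronic energy above the separated molecules at B3LYP-D3(BJ)/def2-SVP in the gas phase.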